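Which groups sit at the reacting atoms? The reaction as drawn is `C1CCC([S@:6]([S:5][CH3:9])=[O:7])C1>>[CH2:9]=[S:5].C1CCC([S:6][OH:7])C1`. The left side is one molecule, `[CH3:9][S:5][S@:6](=[O:7])C1CCCC1`: a cyclopentyl ring sits on S6, which carries O7 by a double bond, and a methyl group, C9 with its hydrogens, sits on S5.

What stands on the right? Two molecules: thioformaldehyde, `C=S`, and the sulfenic acid `[OH:7][S:6]C1CCCC1`, with the cyclopentyl ring on S6.

As drawn, from left to right, this step is a syn elimination of a thiosulfinate over five centres, giving a thiocarbonyl compound and a sulfenic acid.

Which bonds are gone? S5-S6 breaks, parting the two sulfur atoms. H9-C9 breaks as well, taking one hydrogen from the methyl group.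

Which bond is new? H9-O7 forms, between two atoms that share no bond on the left.

Which drawn bond orders change? C9-S5 rises to a double bond. S6-O7 drops to a single bond.

How are the reacting atoms linked at the transition state? H9, C9, S5, S6 and O7 make up a ring of five atoms.

What becomes of the stereocentre? S6 bears a stereo mark on the left and none on the right.

A reaction energy here is the product side's energy less the reactant side's, taken between the separate, relaxed molecules of the two sides; throughout this class one molecule becomes two; the level is B3LYP-D3(BJ)/def2-SVP in the gas phase, for geometries and harmonic frequencies too. The correction of this step is -2.5 kcal/mol: its reaction energy is 22.8 kcal/mol in electronic energy and 20.3 kcal/mol with zero-point energy. The correction is a change in zero-point energy, the energy that every vibration keeps even at absolute zero: two molecules made from one have fewer vibrations together than the one had. For the 8,144 computed steps of whatever class in which one molecule becomes two, the largest with 24 non-hydrogen atoms, -3.8 kcal/mol is the median correction, and from -5.0 kcal/mol to -2.4 kcal/mol lie four in five; so a step of no known class is estimated by its electronic reaction energy less 3.8 kcal/mol, with 1.4 kcal/mol as the margin. Narrowed to this class (83 counted steps) the median correction is -2.5 kcal/mol and four in five fall between -2.8 kcal/mol and -2.0 kcal/mol; this step lies inside that range. The finer rule puts the reaction energy with zero-point energy of a further step of the class at its electronic reaction energy less 2.5 kcal/mol, margin 0.5 kcal/mol, that range's farthest reach from its median; a margin here is on the correction alone, not on the reaction energy's own accuracy. Worked on this step, the rule by the count of molecules gives 19.0 kcal/mol; computed: 20.3 kcal/mol; 1.3 kcal/mol apart, inside the count's margin of 1.4 kcal/mol. The class's rule on this step: 22.8 kcal/mol less 2.5 kcal/mol gives 20.3 kcal/mol, which is the computed value to the tenth; of the two the class's rule lands nearer.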